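The forecaster had before it the two drawn molecules, the product, the list of bonds that change, and the level and medium of the calculation. It had no energy, no geometry and no bond order. The reaction is `Cl[c:3]1o[cH:7][cH:8][cH:2]1.C=CC(=O)[CH:5]=[CH2:1]>>C=CC(=O)[C@H:5]1[C@:3]2(Cl)O[C@@H:7]([CH:8]=[CH:2]2)[CH2:1]1`, and partner A is `Cl[c:3]1[cH:2][cH:8][cH:7]o1`, which bears C2, C3, C7 and C8, and partner B is `C=CC(=O)[CH:5]=[CH2:1]`, which bears C1 and C5. As drawn, C3 carries the chlorine atom and is bonded to the ring oxygen, while C7 is the other carbon next to that oxygen and carries only hydrogen. C5 is bonded to the carbonyl carbon of the ketone, and C1 is the methylene end of the same vinyl arm. C3-C5 forms and C7-C1 forms, so a new six-membered carbon ring closes in the product, with the oxygen atom as a bridge between C3 and C7.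

The forecaster reasoned that C3-C5 would join two substituted carbons and would therefore be the harder bond to make. It reasoned that the carbonyl group would draw electron density away from C5, so that the terminal C1 should carry the greater weight in the reacting orbital of the vinyl arm. The unsubstituted C7 was expected to pair readily with C1, and C7-C1 should then be the shorter of the two contacts at the saddle point, with C3-C5 expected to be clearly longer. On the barrier, the forecaster argued that the five-membered ring would have to give up its cyclic stabilisation and that the bond at the chlorinated carbon would add a further cost. It expected both contacts to be long still, and the forecaster concluded that the transition state would come early on the path.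

The geometry is the natural place to begin. At the chlorinated carbon the optimised saddle point has C3-C5 at 2.57 Å at the transition state; the forecast of 2.52 Å for C3-C5 is 0.05 Å shorter than the calculated value and counts as a hit. At the unsubstituted carbon the same structure shows C7-C1 at 1.88 Å. The forecast of 2.12 Å for C7-C1 is 0.24 Å longer than the calculated value.

How far each bond has come is a separate question from its length, and it needs a definition: the bond orders are of Wiberg's kind, in the IAO basis and the charges are IAO charges, at B3LYP-D3(BJ)/def2-SVP. On that measure C3-C5 stands at 21% of its change in bond order at the transition state, and C7-C1 stands at 59% of its change in bond order. For the pair as a whole, the two forming bonds have made 40% of their change in bond order on average. As to where on the path the saddle point lies, the blind forecast that the transition state would be early does not hold: this is a central transition state.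

The energies remain, and their convention must be fixed beforehand: the level is ωB97M-V/def2-TZVP//B3LYP-D3(BJ)/def2-SVP in the gas phase and the energies are given in electronic energy, unless something else is named; a barrier is counted from the separated molecules. Across the whole step the calculation yields a reaction energy in electronic energy between the separate, relaxed molecules of the two sides at ωB97M-V/def2-TZVP//B3LYP-D3(BJ)/def2-SVP in the gas phase that comes to -18.0 kcal/mol. For the climb to the saddle point it gives a barrier in electronic energy above the separated molecules at ωB97M-V/def2-TZVP//B3LYP-D3(BJ)/def2-SVP in the gas phase that comes to 14.8 kcal/mol. On this quantity, the blind forecast of 17.5 kcal/mol for the barrier in electronic energy above the separated molecules at ωB97M-V/def2-TZVP//B3LYP-D3(BJ)/def2-SVP in the gas phase lies 2.7 kcal/mol over the calculated value.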